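`C#[C:8][CH2:4][O:5][C:9](=O)C(N)=O`

The ring to keep in mind is the ring of four reacting atoms at the saddle point, C4, O5, C9 and C8, in this step: `C#[C:8][CH2:4][O:5][C:9](=O)C(N)=O>>[O:5]=[CH2:4].C#[C:8][C:9](=O)C(N)=O`. The bonds that change in this step: a carbon-carbon bond forms, a carbon-carbon bond breaks, a carbon-oxygen bond breaks and a carbon-oxygen single bond becomes a double bond; the members of its class, steps that start from one molecule, drawn from two public data sets and recomputed here, share this pattern. For the class it counts which bonds change and which of them share an atom, nothing else in the molecule; no member has more than 10 non-hydrogen atoms.

The reactant, `C#[C:8][CH2:4][O:5][C:9](=O)C(N)=O`, is an ester. Its alcohol part is a three-carbon chain. C4 is a methylene carbon bearing two hydrogens, bonded to O5 and to C8. C8 is an alkyne carbon, triple-bonded to a terminal carbon that bears one hydrogen. The acid part starts at C9, the carbonyl carbon of the ester group. C9 bears O5, a carbonyl oxygen and a second carbonyl carbon. That neighbouring carbon carries an amino group, which makes it the carbon of a primary amide. Nothing in the molecule carries a formal charge.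

In the step, C4-C8 breaks and C9-O5 breaks. C4-O5 rises to a double bond, and C9-C8 forms. The unit of C4 and O5 is now formaldehyde, `[CH2:4]=[O:5]`, with C4 bearing its two hydrogens and a double bond to O5. The other product is `C#[C:8][C:9](=O)C(N)=O`, where the new bond places the alkyne directly on C9. C9 is now a ketone carbon, bonded to C8, its carbonyl oxygen and the amide carbon.

Both barriers count from the minimum at the reactant end of the path, at B3LYP-D3(BJ)/def2-SVP, with geometries and harmonic frequencies of that level, as an ideal gas at 298.15 K and 1 atm; in this class one molecule passes through the saddle point. A Gibbs free energy of activation adds to the electronic barrier the changes in zero-point energy, thermal enthalpy and, times minus the temperature, entropy. -3.2 kcal/mol: that is the correction of this step, whose barrier is 71.1 kcal/mol in electronic energy and 67.9 kcal/mol in free energy. Over 101 counted steps of the class: a median correction of -2.6 kcal/mol, -4.7 kcal/mol to -1.3 kcal/mol for four in five; this step's correction lies inside that range. To estimate a further step of this class, take 2.6 kcal/mol off its electronic barrier and expect to be within 2.1 kcal/mol, as for at least four in five counted steps. What the median correction gives here, 68.5 kcal/mol, misses the computed 67.9 kcal/mol by 0.6 kcal/mol: inside the margin.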